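Two members come up front, the methoxy member and the methoxycarbonyl member. I write the methoxy member out: `CO[C:7]1=[CH:2][CH:1]=[CH:5]C1.c1coc([CH:6]=[O:3])n1>>CO[C@@:7]12C[C@@H:5]([CH:1]=[CH:2]1)[C@H:6](c1ncco1)[O:3]2`. I write the methoxycarbonyl member beside it: `COC(=O)[C:7]1=[CH:2][CH:1]=[CH:5]C1.c1coc([CH:6]=[O:3])n1>>COC(=O)[C@:7]12C[C@H:5]([CH:1]=[CH:2]1)[C@@H:6](c1ncco1)[O:3]2`. Both take the same aldehyde. Both take a diene held in a ring. I look for what they share before I look at anything else.

I start with the diene. In the methoxy member it is `CO[C:7]1=[CH:2][CH:1]=[CH:5]C1`. That is a ring of five carbons. It has a double bond between C7 and C2 and another between C1 and C5. C2 and C1 are joined by a single bond. The fifth ring atom is a methylene carbon, and it links C5 to C7. It carries no label.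

Now the partner, `c1coc([CH:6]=[O:3])n1`. It is the same in all four members. Its carbonyl carbon is C6 and its carbonyl oxygen is O3. C6 carries a five-membered ring with one oxygen and one nitrogen in it.

Next I pair the ends. C5 and C7 are the ends of the diene. C6 and O3 are the ends of the carbonyl group. The labels on the product tell me who meets whom. Two bonds form, C5-C6 and C7-O3. As drawn, none breaks. The atoms C5, C1, C2, C7, O3 and C6 make up a ring of six atoms at the transition state. C5-C1 drops to a single bond. C2-C7 drops to a single bond. C6-O3 drops to a single bond. C1-C2 rises to a double bond. The product of the methoxy member is `CO[C@:7]12[CH:2]=[CH:1][C@H:5](C1)[C@H:6](c1ncco1)[O:3]2`. The methylene carbon now bridges C5 and C7. I commit to this picture for every member.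

The other two members are the chloro member, with `Cl[C:7]1=[CH:2][CH:1]=[CH:5]C1`, and the methyl member, with `C[C:7]1=[CH:2][CH:1]=[CH:5]C1`. I lay all four side by side. One thing changes: the group on C7. That puts the change on a reacting atom, the diene end that takes up O3. C5, the other diene end, carries a hydrogen in every member.

Now I group them by the atom bound to C7. In the methyl member and the methoxycarbonyl member it is a carbon. In the methoxy member it is an oxygen. In the chloro member it is a chlorine. The methoxycarbonyl group also has a carbonyl group right beside C7, a feature that the other three groups lack.

Two questions stand open. How high is the barrier in each member? What changes along with it from member to member? I take them in that sequence.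

Energies come in here, and I fix their terms: unless something else is named, an energy here is an electronic energy at ωB97M-V/def2-TZVP on geometries from B3LYP-D3(BJ)/def2-SVP in the gas phase and a barrier is counted from the separated molecules. The members are compared by their exo transition states, and the endo ones are left out. How high, then? In the calculation, in rising order of the barrier in electronic energy above the separated molecules at ωB97M-V/def2-TZVP//B3LYP-D3(BJ)/def2-SVP in the gas phase: the methoxy member, 10.3 kcal/mol; the methyl member, 14.6 kcal/mol; the chloro member, 17.9 kcal/mol; the methoxycarbonyl member, 20.4 kcal/mol. Those four span a range of 10.1 kcal/mol between the lowest and the highest value of the barrier in electronic energy above the separated molecules at ωB97M-V/def2-TZVP//B3LYP-D3(BJ)/def2-SVP in the gas phase in the series.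

Next I need charges and the progress of bonds. For all of that, the bond orders are of Wiberg's kind, in the IAO basis and the charges are IAO charges, at B3LYP-D3(BJ)/def2-SVP. Where on the path do the transition states stand? The transition state is central in all four members.

I take one quantity at a time. The group stands on C7. The atom to ask about is C7 itself. What charge does it carry at the transition state? In the optimised structures, in rising order of the charge on C7 at the transition state: the methoxycarbonyl member, 0.10 e, and the chloro member, 0.12 e, about the same; the methyl member, 0.18 e; the methoxy member, 0.33 e.

Does the charge on C7 go along with the barrier here?

Among the four members, in every pair that differs in both, the lower barrier in electronic energy above the separated molecules at ωB97M-V/def2-TZVP//B3LYP-D3(BJ)/def2-SVP in the gas phase goes with the more positive charge on C7 at the transition state; in one further pair the barrier differs though that charge does not.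

O3 is the atom that bonds to C7. At that oxygen, in rising order of the charge on O3 at the transition state: the methoxy member, -0.51 e; the methyl member, -0.47 e, and the chloro member, -0.46 e, and the methoxycarbonyl member, -0.46 e, about the same.

I turn to the other new bond, at C5 and C6. The methoxy member has -0.15 e on C5 at the transition state of the methoxy member and 0.13 e on C6. The methoxycarbonyl member shows -0.12 e on C5 at the transition state of the methoxycarbonyl member and 0.11 e on C6.

How far has C7-O3 come at the transition state? By the bond orders, in rising order of the share of its change in bond order that C7-O3 has made at the transition state: the methoxy member, 30%; the chloro member, 38%, and the methyl member, 40%, and the methoxycarbonyl member, 41%, about the same. And C5-C6? C5-C6 stands at 54% of its change in bond order at the transition state of the methoxy member, and C5-C6 stands at 57% of its change in bond order at the transition state of the methoxycarbonyl member.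

Within a single member, I now set the two new bonds against each other. At the transition state of the methoxy member, C5-C6 is further along than C7-O3. At the transition state of the methoxycarbonyl member, C7-O3 is less advanced than C5-C6, and at the transition state of the chloro member, C7-O3 is less advanced than C5-C6.

Last I go to the far side of the path, where the product stands as a separate molecule. In the calculation, in rising order of the reaction energy in electronic energy between the separate, relaxed molecules of the two sides at ωB97M-V/def2-TZVP//B3LYP-D3(BJ)/def2-SVP in the gas phase: the methoxy member, -15.7 kcal/mol, and the methyl member, -15.3 kcal/mol, about the same; the chloro member, -13.8 kcal/mol; the methoxycarbonyl member, -8.2 kcal/mol.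

Does the reaction energy go along with the barrier here?

Among the four members, in every pair that differs in both, the lower barrier in electronic energy above the separated molecules at ωB97M-V/def2-TZVP//B3LYP-D3(BJ)/def2-SVP in the gas phase goes with the lower reaction energy between the separate, relaxed molecules of the two sides; in one further pair the barrier differs though the reaction energy does not.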